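The question is this: in the step `O=[c:7]1[o:9][n:2][c:6]([CH2:8]CC(F)F)[o:1]1>>O=[C:7]=[O:9].FC(F)C[CH2:8][N:2]=[C:6]=[O:1]`, which bonds between the labelled atoms are new on the product side, and which are gone? The ring carbon C6 carries the side chain, and the chain's methylene carbon C8 is the atom bonded to the ring; from C8 the chain runs through a second methylene to a carbon bearing two fluorines. The ring carbon C7 carries a carbonyl oxygen outside the ring. O9 stands between C7 and N2, and O1 stands between C7 and C6. The reactant `O=[c:7]1[o:9][n:2][c:6]([CH2:8]CC(F)F)[o:1]1` is a five-membered ring of two carbons, two oxygens and one nitrogen. The product side holds two molecules: carbon dioxide, `O=[C:7]=[O:9]`, and the isocyanate `[O:1]=[C:6]=[N:2][CH2:8]CC(F)F`. The step drawn here, read from left to right, is a loss of carbon dioxide from a dioxazolone to an isocyanate (the Lossen type). One bond forms and three break. The new bond is C8-N2, which puts the side chain on nitrogen. C8-C6 breaks, so C6 carries no carbon group on the product side. N2-O9 breaks and C7-O1 breaks, so the ring opens at two places and falls into two separate molecules. C6-O1 rises to a double bond, with O1 as the end oxygen of the isocyanate. O9-C7 rises to a double bond, with C7 as the central carbon of carbon dioxide and O9 as one of its two oxygens. For both reaction energies the reactant side's energy is taken off the product side's: a difference between the separate, relaxed molecules of the two sides; the level is B3LYP-D3(BJ)/def2-SVP in the gas phase, for geometries and harmonic frequencies too; throughout this class one molecule becomes two. In electronic energy the reaction energy is -39.0 kcal/mol, with zero-point energy -41.7 kcal/mol: this step's correction comes to -2.7 kcal/mol. Every vibration keeps some energy even at absolute zero, its zero-point energy; where one molecule splits, some of its vibrations turn into translation and rotation of the two parts, which takes from the product side's zero-point energy. For the 8,144 computed steps of whatever class in which one molecule becomes two, the largest with 24 non-hydrogen atoms, the corrections have their median at -3.8 kcal/mol; -5.0 kcal/mol to -2.4 kcal/mol holds four in five; so a step of no known class is estimated by its electronic reaction energy less 3.8 kcal/mol, with 1.4 kcal/mol as the margin. Among 256 counted steps of this class the median correction is -2.6 kcal/mol; -2.8 kcal/mol to -2.5 kcal/mol holds four in five; the step told here stands inside that range. For a further step of the class: take 2.6 kcal/mol off its electronic reaction energy to obtain the one with zero-point energy; margin 0.2 kcal/mol, that range's farthest reach from its median; a margin here is on the correction alone, not on the reaction energy's own accuracy. This step by the coarser rule: -42.8 kcal/mol, against -41.7 kcal/mol from the calculation, a gap of 1.1 kcal/mol, inside that rule's margin of 1.4 kcal/mol. With the class's median instead, -39.0 kcal/mol less 2.6 kcal/mol makes -41.6 kcal/mol, 0.1 kcal/mol away from the computed -41.7 kcal/mol, inside the class's margin of 0.2 kcal/mol; on this step the class's rule is the closer of the two.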